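Notes for myself on this one. The forecaster had the two structures, the bonds that change, the level, the medium and the question in front of it. It had no number from the calculation: no energy, no length, no orbital, no charge.

As drawn, from left to right, this step is a 1,3-dipolar cycloaddition of a nitrile oxide to an alkene.

Partner A is `CC(=O)[C:4]#[N+:6][O-:5]`, which bears C4, O5 and N6, and partner B is `C/[CH:8]=[CH:3]\OC`, which bears C3 and C8. Reading the drawing: partner A is a chain of C4, N6 and O5, with an acetyl group on C4, a formal positive charge on N6 and a formal negative charge on O5. In partner B, C3 and C8 share the double bond, with a methoxy group on C3 and a methyl group on C8. Two bonds form, C4-C8 and O5-C3, while C4-N6 drops to a double bond and C8-C3 drops to a single bond. The product ring holds five atoms: C3, O5, N6, C4 and C8.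

What can be reasoned from that alone? The forecaster reasoned that the acetyl group would draw electron density out of partner A. It expected C4 to become strongly electrophilic and the empty orbital of partner A to sit low. It reasoned that the methoxy group would push electron density into the alkene and raise the filled orbital, concentrating it on C8. The forecaster concluded that the main interaction should be the filled alkene orbital giving into the dipole, with C8 reaching toward C4. It inferred that C4-C8 should be considerably more advanced at the transition state than O5-C3. It reasoned that C3 should be the less nucleophilic end and that O5 should be only a moderate electrophile.

For the barrier, the forecaster thought that the bond changes should carry a modest enthalpic cost, but that bringing two molecules together should cost substantial entropy. It judged that the favourable pairing of the two partners should bring the barrier below that of an unactivated pair. The forecaster expected ring formation to be strongly exergonic, and it concluded that the transition state should come early. It pictured both forming bonds as still long there, with the oxygen-carbon bond the longer of the two.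

On the calculation's side, geometry opens: at the saddle point the reacting atoms form a ring of five atoms. The optimised structure has C4-C8 at 2.25 Å at the transition state. The forecast of 2.15 Å for C4-C8 was 0.10 Å too short, which counts as a hit. For scale, there is also C4-C8 at 1.51 Å at the product end of the path. The optimised structure also has O5-C3 at 2.82 Å at the transition state. The forecast of 2.50 Å for O5-C3 was 0.32 Å too short. The matching figure for scale is O5-C3 at 1.45 Å at the product end of the path.

Lengths alone leave the bonding open. Bond orders are Wiberg bond orders in the IAO basis and charges are IAO charges, at B3LYP-D3(BJ)/def2-SVP. With that settled, the two new bonds come to a bond order of 0.24 for C4-C8 at the transition state and a bond order of 0.10 for O5-C3. The three bonds already present in the partners stand at a bond order of 2.05 for C4-N6, a bond order of 1.60 for C8-C3 and a bond order of 1.44 for N6-O5. In terms of progress, C4-C8 stands at 25% of its change in bond order, and O5-C3 stands at 11% of its change in bond order. On average the two forming bonds stand at 18% of their change in bond order. The calculation also has a synchronicity of 0.60 at the transition state. Along the path O5-C3 lags behind C4-C8. The path has a single stage. Where does that leave the position of the saddle point? The blind forecast that the transition state would be early holds: the saddle point is early.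

Next the energy side of the step. The level is ωB97M-V/def2-TZVP//B3LYP-D3(BJ)/def2-SVP in the gas phase and the energies are given in free energy (harmonic, 1 M), unless something else is named; a barrier is counted from the separated molecules. Partner A has the HOMO of partner A at -7.6 eV at B3LYP-D3(BJ)/def2-SVP and the LUMO of partner A at -2.3 eV at B3LYP-D3(BJ)/def2-SVP. Partner B has the HOMO of partner B at -5.8 eV at B3LYP-D3(BJ)/def2-SVP and the LUMO of partner B at 0.9 eV at B3LYP-D3(BJ)/def2-SVP. The gap from the HOMO of partner B to the LUMO of partner A at B3LYP-D3(BJ)/def2-SVP, 3.6 eV, is smaller than the gap from the HOMO of partner A to the LUMO of partner B at B3LYP-D3(BJ)/def2-SVP, 8.5 eV. On the movement of charge, partner B has given up 0.17 e of charge at the transition state, and partner A has taken up 0.17 e of charge at the transition state.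

Then the cost of deforming the two partners. The electronic distortion energy of partner B at B3LYP-D3(BJ)/def2-SVP in the gas phase, 2.9 kcal/mol, is smaller than that of partner A, 14.5 kcal/mol. The calculation pairs that with an electronic interaction energy of -16.1 kcal/mol between the two distorted partners at the transition state at B3LYP-D3(BJ)/def2-SVP in the gas phase.

For the step as a whole there is a reaction energy of -41.9 kcal/mol in free energy (harmonic, 1 M) between the separate, relaxed molecules of the two sides at ωB97M-V/def2-TZVP//B3LYP-D3(BJ)/def2-SVP in the gas phase. That leaves the climb itself, and the calculation arrives at a barrier of 19.2 kcal/mol in free energy (harmonic, 1 M) above the separated molecules at ωB97M-V/def2-TZVP//B3LYP-D3(BJ)/def2-SVP in the gas phase. The blind forecast of 19.0 kcal/mol for the barrier in free energy (harmonic, 1 M) above the separated molecules at ωB97M-V/def2-TZVP//B3LYP-D3(BJ)/def2-SVP in the gas phase was 0.2 kcal/mol too low, which counts as a hit.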